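On seeing `C[C@H:8]1[CH:7]=[C:4](Cl)[CH2:1][O:5][C:9]1=O>>C/[CH:8]=[CH:7]\[C:4](Cl)=[CH2:1].O=[C:9]=[O:5]`, the forecaster thought of a ring that comes apart into two pieces. As drawn, from left to right, this step is a retro-hetero-Diels-Alder loss of carbon dioxide from a 3,6-dihydro-2-pyranone to a diene.

I read the ring off the drawing. It has six atoms: C8, C7, C4, C1, O5 and C9. C8 bears the methyl group. C4 bears the chlorine. C9 is the carbonyl carbon. C7 and C4 share the ring double bond. Two bonds must break: C8-C9 and C1-O5. C8-C7 rises to a double bond. C4-C1 rises to a double bond. O5-C9 rises to a double bond. C7-C4 drops to a single bond.

Now I follow the forecaster. It reasoned that stretching C8-C9 should build allylic character at C8. It expected the methyl group to stabilize that character by donation. It expected the carbonyl carbon to flatten readily toward linear carbon dioxide. The forecaster judged that C1-O5 would be the stronger bond per unit stretch. It reasoned that the oxygen would hold its electrons. The forecaster concluded that C1-O5 should be less elongated than C8-C9 at the saddle point. It guessed a distance for each bond, with the carbon-carbon distance somewhat longer.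

For the height, the forecaster reasoned that two sigma bonds would be partly broken at the saddle point with only modest conjugation in return. It guessed a barrier from that. The forecaster expected the reaction enthalpy to be near thermoneutral. It concluded that the saddle point should lie roughly midway and be central.

I commit to the height now. Barriers are counted from the minimum at the reactant end of the path; unless something else is named they are given in enthalpy, in the gas phase, at ωB97M-V/def2-TZVP//B3LYP-D3(BJ)/def2-SVP. The calculation gives a barrier of 50.6 kcal/mol in enthalpy above the minimum at the reactant end of the path at ωB97M-V/def2-TZVP//B3LYP-D3(BJ)/def2-SVP in the gas phase. The blind forecast of 42.0 kcal/mol for the barrier in enthalpy above the minimum at the reactant end of the path at ωB97M-V/def2-TZVP//B3LYP-D3(BJ)/def2-SVP in the gas phase lies 8.6 kcal/mol under the calculated value.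

Next I take the stretch of C8-C9. This bond has a C8-C9 distance of 1.53 Å at the reactant end of the path and a C8-C9 distance of 1.80 Å at the transition state. The forecast of 2.25 Å for C8-C9 is 0.45 Å longer than the calculated value.

Then I turn to C1-O5. This bond has a C1-O5 distance of 1.42 Å at the reactant end of the path and a C1-O5 distance of 2.15 Å at the transition state. The forecast of 2.05 Å for C1-O5 is 0.10 Å shorter than the calculated value and counts as a hit. But the guess that C1-O5 would be less elongated than C8-C9 does not hold: C1-O5 is the more stretched bond at the transition state.

Distances alone leave me short of the electrons, so I go to the bonding. By bond order is meant the Wiberg bond order in the IAO basis, by charge the IAO charge, at B3LYP-D3(BJ)/def2-SVP. The two bonds that break carry C8-C9 with a bond order of 0.58 at the transition state and C1-O5 with a bond order of 0.31. The carbon chain has C8-C7 with a bond order of 1.27 and C4-C1 with a bond order of 1.44. Its middle bond and the departing unit complete the set with C7-C4 with a bond order of 1.41 and O5-C9 with a bond order of 1.52.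

I want the stages of the path. The path runs in one stage. As for the sequence, along the path C1-O5 changes before C8-C9.

Now I measure the progress of each breaking bond. C8-C9 has covered 38% of the way to its product bond order at the transition state. C1-O5 has covered 67% of the way to its product bond order.

One question remains: where does the saddle point sit along the path? The two breaking bonds have made 53% of their change in bond order on average. The blind forecast that the transition state would be central holds: this is a central transition state.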